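What has to be made and broken in `C[C:1]#[N+:4][CH2-:9].CS[CH:8]=[CH2:6]>>CS[C@@H:8]1[C:1](C)=[N:4][CH2:9][CH2:6]1`, and how high is the barrier for it?

As drawn, from left to right, this step is a 1,3-dipolar cycloaddition of a nitrile ylide to an alkene.

C1-C8 and C9-C6 are the two new bonds, and no bond breaks outright; C8-C6 drops to a single bond. The ylide is a three-atom chain of C1, N4 and C9: C1 carries a methyl group and is triply bonded to N4, which bears the positive formal charge, and C9 is a methylene end with the negative formal charge. In the alkene, C8 carries a methylthio group and one hydrogen, and C6 is a terminal methylene. The product has no formal charges: C1 keeps its methyl group and is doubly bonded to N4, and C8, a stereocentre, bears the methylthio group in a five-membered ring of C1, N4, C9, C6 and C8.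

Every barrier is taken from the separated molecules; all barriers rest on electronic energies from B3LYP-D3(BJ)/def2-SVP; a solvent model enters by single points alone, on the geometries optimised in the gas phase. For this step a barrier of 4.5 kcal/mol in the gas phase stands beside one of 6.2 kcal/mol in a conductor-like polarizable continuum model of acetonitrile, a shift of +1.7 kcal/mol with the change of medium. With 166 steps of this class counted, the same change of medium shifts the barrier by +1.8 kcal/mol in the median, and by +0.8 kcal/mol to +2.7 kcal/mol in eight of ten; this step belongs to those counted and lies within that span. When a further step of the class is taken up, add 1.8 kcal/mol to its barrier in the gas phase to estimate the one in the conductor-like model of acetonitrile; the margin that goes with the estimate is 1.0 kcal/mol, the span's greatest distance from the median; the margin takes up the spread of the shift: how near a continuum model comes to a real solvent is another matter; at 1.0 kcal/mol the margin is over half of the median's 1.8 kcal/mol: the rule says which way the barrier shifts rather than how far. Taking this step as the case, 4.5 kcal/mol plus 1.8 kcal/mol is 6.3 kcal/mol, and the calculation in the conductor-like model of acetonitrile has 6.2 kcal/mol; the two lie 0.1 kcal/mol apart, inside the margin; had nothing been added, 1.7 kcal/mol would lie between the two.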